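Which groups sit on the reacting atoms of `C[N:8]([CH2:7][CH:1]=[CH2:3])[C:5](Oc1ccccc1)=[CH2:9]>>C/[N:8]=[C:5](\Oc1ccccc1)[CH2:9][CH2:3][CH:1]=[CH2:7]`? N8 carries a methyl group and the allyl chain C7, C1, C3. C5 is bonded to N8, carries a phenoxy group and ends in the methylene carbon C9. What must change can be read off the drawing: C9-C3 forms and N8-C7 breaks. C5-N8 rises to a double bond and C7-C1 rises to a double bond, while C9-C5 drops to a single bond and C1-C3 drops to a single bond. As drawn, from left to right, this step is a Claisen-type [3,3]-sigmatropic rearrangement of an allyl vinyl or allyl aryl ether, sulfide or amine. In the calculation the reacting atoms form a ring of six atoms at the transition state, in the chair shape.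

How hard should this be? The forecaster reasoned that the nitrogen and the phenoxy group on C5 would make C9 a nucleophilic end. The forecaster thought the N8-C7 bond weak and easy to stretch. It expected the phenoxy group to help the developing imidate character at C5. It concluded that the barrier should stay under that of a plain all-carbon case. For the overall step the forecaster expected the imidate of the product to be a good arrangement. It judged the reactant electron-rich, and it expected a clear fall in energy.

What has to be fixed before any height means anything? The convention comes first: the setting, unless another is named: electronic energy, ωB97M-V/def2-TZVP//B3LYP-D3(BJ)/def2-SVP, the gas phase, with a barrier measured from the reactant at its lowest located minimum. The saddle point then stands at a barrier of 36.9 kcal/mol above the reactant at its lowest located minimum, in electronic energy at ωB97M-V/def2-TZVP//B3LYP-D3(BJ)/def2-SVP in the gas phase. The blind forecast of 23.0 kcal/mol for the barrier in electronic energy above the reactant at its lowest located minimum at ωB97M-V/def2-TZVP//B3LYP-D3(BJ)/def2-SVP in the gas phase was 13.9 kcal/mol too low.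

Is that the only height worth quoting? The vibrations come next, and the calculation brings a barrier of 35.6 kcal/mol above the reactant at its lowest located minimum, in electronic energy with zero-point energy at ωB97M-V/def2-TZVP//B3LYP-D3(BJ)/def2-SVP in the gas phase. The enthalpy of activation is the enthalpy of the transition state minus that of the reactant, the electronic difference plus zero-point and thermal energy. For this step the value is a barrier of 35.2 kcal/mol above the reactant at its lowest located minimum, in enthalpy at ωB97M-V/def2-TZVP//B3LYP-D3(BJ)/def2-SVP in the gas phase. What about the free energy? The same saddle point has a barrier of 36.6 kcal/mol above the reactant at its lowest located minimum, in free energy (harmonic, 1 atm) at ωB97M-V/def2-TZVP//B3LYP-D3(BJ)/def2-SVP in the gas phase. The treatment of the low modes brings a barrier of 36.1 kcal/mol above the reactant at its lowest located minimum, in free energy (low modes after Grimme, 1 atm) at ωB97M-V/def2-TZVP//B3LYP-D3(BJ)/def2-SVP in the gas phase. Does the standard state matter? The harmonic treatment brings a barrier of 36.6 kcal/mol above the reactant at its lowest located minimum, in free energy (harmonic, 1 M) at ωB97M-V/def2-TZVP//B3LYP-D3(BJ)/def2-SVP in the gas phase. The low-mode treatment brings a barrier of 36.1 kcal/mol above the reactant at its lowest located minimum, in free energy (low modes after Grimme, 1 M) at ωB97M-V/def2-TZVP//B3LYP-D3(BJ)/def2-SVP in the gas phase.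

Where does the step lead? The path shows a reaction energy of -15.7 kcal/mol between the minima at the two ends of the path, in electronic energy at B3LYP-D3(BJ)/def2-SVP in the gas phase. It also shows a reaction energy of -16.1 kcal/mol between the minima at the two ends of the path, in electronic energy at ωB97M-V/def2-TZVP//B3LYP-D3(BJ)/def2-SVP in the gas phase. The two species have a reaction energy of -12.0 kcal/mol between the reactant and the product, each at its lowest located minimum, in electronic energy at ωB97M-V/def2-TZVP//B3LYP-D3(BJ)/def2-SVP in the gas phase. The blind forecast of -13.0 kcal/mol for the reaction energy in electronic energy between the reactant and the product, each at its lowest located minimum at ωB97M-V/def2-TZVP//B3LYP-D3(BJ)/def2-SVP in the gas phase was 1.0 kcal/mol too low, which counts as a hit.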